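The bonds at issue carry their labels in the reaction `O=C1/C(=N\c2ccccc2)C=C(c2noc(c21)N(CC[N:6](C)C)C)O.C=C[CH2:9][Br:2]>>c1c(cccc1)/N=C1/C=C(O)c2c(c(on2)N(CC[N+:6](C)(C)[CH2:9]C=C)C)C1=O.[Br-:2]`: N6-C9 has to form and C9-Br2 has to break. The change drawn is a displacement of halide from an alkyl halide by a tertiary amine.

N6 is the terminal nitrogen of the side chain. It bears two methyl groups and a two-carbon chain, and that chain runs to a second nitrogen, which carries a methyl group and the fused ring system. The fused system joins a five-membered ring, with oxygen and nitrogen adjacent, to a six-membered ring bearing a ketone, a hydroxyl group and a phenyl imine. C9 is a methylene carbon that holds bromine and a vinyl group. In the product, N6 bears four carbon substituents and a formal positive charge, and bromine appears as bromide.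

Three questions are open. How long are the two bonds at the saddle point, how much bonding does each carry there, and which partner gives up charge?

The allyl bromide shows C9-Br2 of length 1.97 Å at the reactant end. The optimised saddle point shows lengths of 1.95 Å for N6-C9 and 2.59 Å for C9-Br2 in the transition state. For the new bond, the computation returns N6-C9 of length 1.52 Å in the path's last minimum.

Here, GFN2-xTB supplied charges and Wiberg bond orders. The computed bonding comes to a bond order of 0.37 for N6-C9 at the transition state and a bond order of 0.43 for C9-Br2. Turning to the partners, the substrate has given up charge at the transition state, and the allyl bromide has taken up charge at the transition state.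

One question remains: how high is the climb to this structure? For the energy, barriers count from the separate molecules, as gas-phase electronic energy, unless said otherwise. Both geometries and energies come from OrbMol v2 (a neural network potential). The step comes out with a 25.8 kcal/mol barrier. One initial conformer lies behind the barrier. The potential was built to copy ωB97M-V/def2-TZVPD.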